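Question: how high is the barrier, and what does the transition state look like, when `C=C[C:9]#[N+:4][O-:7]` adds to `[CH2:5]=[C:2](CO)C(=O)OC` to give `C=CC1=NOC[C@@]1(CO)C(=O)OC`?

The forecaster could see the drawn structures, the list of bonds that change, and the method to be used. It could see no energy, no length and no bond order. The drawings say this much. C9 bears a vinyl group and is triply bonded to N4, which carries a formal positive charge and holds O7 with its formal negative charge. On the other molecule, C2 bears the ester group and the hydroxymethyl group, while C5 is a plain methylene end. C9-C2 forms and O7-C5 forms, so a ring of five atoms closes, made of C9, N4, O7, C5 and C2. In the drawings C9-N4 drops to a double bond and C2-C5 drops to a single bond.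

From these structures the forecaster reasoned that both new bonds would be made in one act. It thought that the vinyl group on C9 would ease the climb slightly. The forecaster judged that joining C9 to the doubly substituted C2 should carry a penalty, so it expected C9-C2 to be the longer of the two new bonds at the saddle point. The contact of O7 with the open methylene C5 was expected to be the tighter one. The forecaster argued that a ring closure releasing energy should reach its saddle point early, and that both partners would then be bent only slightly. For the barrier, the forecaster reasoned that the cost of bringing two molecules together should weigh heavily, and that the penalty at C2 would come on top of it.

Now the calculation. For naming, partner A is `C=C[C:9]#[N+:4][O-:7]`, which bears N4, O7 and C9, and partner B is `[CH2:5]=[C:2](CO)C(=O)OC`, which bears C2 and C5. Geometry comes before energy. The optimised saddle point, whose reacting atoms form a ring of five atoms, has C9-C2 measuring 2.27 Å at the transition state. On that distance, the forecast of 2.32 Å for C9-C2 came out 0.05 Å too long, which counts as a hit. The second new contact appears with O7-C5 measuring 2.12 Å. The forecast of 2.18 Å for O7-C5 came out 0.06 Å too long, which counts as a hit. For scale, the finished ring shows C9-C2 measuring 1.53 Å at the product end of the path and O7-C5 measuring 1.44 Å.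

The next question is how far the bonding has come at that point. A word on terms: by bond order is meant the Wiberg bond order in the IAO basis, by charge the IAO charge, at B3LYP-D3(BJ)/def2-SVP. In these terms C9-C2 has made 28% of its change in bond order at the transition state, and O7-C5 has made 33% of its change in bond order. As a summary figure, on average the two forming bonds stand at 31% of their change in bond order. The bonds already present in the two partners are found with a bond order of 2.08 for C9-N4, a bond order of 1.52 for C2-C5 and a bond order of 1.38 for N4-O7. Regarding the place of the saddle point on the path, the blind forecast that the transition state would be early holds: the saddle point is early.

What does it cost to shape the two partners? The convention comes once: what follows is free energy (low modes after Grimme, 1 M) at ωB97M-V/def2-TZVP on geometries from B3LYP-D3(BJ)/def2-SVP in the gas phase wherever nothing else is named, with each barrier counted from the separated molecules. In the energy split, the 20.6 kcal/mol of electronic energy to distort partner A, the 6.6 kcal/mol of electronic energy to distort partner B and the electronic interaction energy of -22.2 kcal/mol between them add up to the barrier of 5.0 kcal/mol in electronic energy above the separated molecules at B3LYP-D3(BJ)/def2-SVP in the gas phase.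

The ring closure itself comes with a reaction energy in free energy (low modes after Grimme, 1 M) between the separate, relaxed molecules of the two sides at ωB97M-V/def2-TZVP//B3LYP-D3(BJ)/def2-SVP in the gas phase that comes to -32.3 kcal/mol. The answer to the question of height is a barrier in free energy (low modes after Grimme, 1 M) above the separated molecules at ωB97M-V/def2-TZVP//B3LYP-D3(BJ)/def2-SVP in the gas phase that comes to 23.7 kcal/mol. Against this value, the blind forecast of 24.0 kcal/mol for the barrier in free energy (low modes after Grimme, 1 M) above the separated molecules at ωB97M-V/def2-TZVP//B3LYP-D3(BJ)/def2-SVP in the gas phase came out 0.3 kcal/mol too high, which counts as a hit.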